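`O=[C:7]1[CH:4]=[CH:2][C@H:9]1c1cccnc1>>O=[C:7]=[CH:4]/[CH:2]=[CH:9]/c1cccnc1`

`O=[C:7]1[CH:4]=[CH:2][C@@H:9]1Oc1ccccc1>>O=[C:7]=[CH:4]/[CH:2]=[CH:9]/Oc1ccccc1`

Read from left to right, both reactions drawn here are of one class: each is an electrocyclic ring opening of a cyclobutenone to a vinylketene.

The single change between the two structures is the group on C9. In the 3-pyridyl member, C9 carries a pyridine ring, bonded through a ring carbon that stands one atom away from the ring nitrogen. In the phenoxy member, C9 carries an oxygen atom, and that oxygen bears a phenyl ring. Everything else in the two drawings is shared. Each reactant is a cyclobutenone, a four-membered ring of C7, C4, C2 and C9: C7 is the carbonyl carbon, C4 and C2 share the ring double bond, and C9 is the saturated ring carbon with one hydrogen and the group. In both members C7-C9 breaks and the ring opens, and no bond forms between atoms that were unbonded. C7-C4 rises to a double bond, C2-C9 rises to a double bond, and C4-C2 drops to a single bond. The group therefore stands directly on a reacting atom, C9, which loses a ring bond. The products are open-chain vinylketenes, with C7 doubly bonded to both oxygen and C4. The group sits on C9 at the chain's end, and the C2-C9 double bond is drawn with it trans to C4.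

No structure is optimised anew for either level: the geometries are those of B3LYP-D3(BJ)/def2-SVP; the two barriers have one kind of zero: the reactant at its lowest located minimum; the barriers are told in electronic energy, in the gas phase; which barrier is the lower is said only for gaps over 1.0 kcal/mol.

At B3LYP/def2-SVP the barrier is 18.5 kcal/mol for the 3-pyridyl member and 22.6 kcal/mol for the phenoxy member: the 3-pyridyl member has the lower one, by 4.1 kcal/mol.

At B3LYP-D3(BJ)/def2-SVP the calculation gives 18.7 kcal/mol for the 3-pyridyl member and 21.8 kcal/mol for the phenoxy member, a gap of 3.1 kcal/mol with the 3-pyridyl member as the lower.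

From B3LYP/def2-SVP to B3LYP-D3(BJ)/def2-SVP the 3-pyridyl member's barrier moves by +0.2 kcal/mol and the phenoxy member's by -0.8 kcal/mol; with its sign, as the phenoxy member's barrier less the 3-pyridyl member's, the gap reads +4.1 kcal/mol and then +3.1 kcal/mol: a move of 1.0 kcal/mol.

For the 350 pairs counted in this class, which 307 reactions make up, by size, the median move is 0.6 kcal/mol for a barrier and 0.3 kcal/mol for a gap, and eight gaps of ten move by 0.7 kcal/mol or less; among the 221 pairs with a called gap at B3LYP/def2-SVP the order is the same at B3LYP-D3(BJ)/def2-SVP for 211, the other way round for none and too close to call for 10; the count holds this pair too.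

As for a further pair of this class, what the gap is at B3LYP/def2-SVP serves as the estimate at B3LYP-D3(BJ)/def2-SVP, and 0.7 kcal/mol is what eight of ten keep within; against a gap's 0.3 kcal/mol, a barrier's own median move is 0.6 kcal/mol: twice as much or more; these numbers leave aside how near either level comes to the truth.

This pair's own move of the gap, 1.0 kcal/mol, lies beyond the 0.7 kcal/mol of eight in ten; the order of the two holds, with the 3-pyridyl member the lower at B3LYP/def2-SVP as at B3LYP-D3(BJ)/def2-SVP.

How often such an estimate holds was counted on some computed cases of the class; for further cases it may hold less often.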